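Look at the ring before you look at anything else. The reactant `C[C@@H:5]1[O:3][CH2:8][O:7][CH2:1]1` is a five-membered ring with two oxygen atoms, O3 and O7, and the methylene carbon C8 sits between them. C5 carries a methyl group and is bonded to O3. Its ring neighbour C1 is bonded to O7 and carries H1. The products are `C[CH2:5][CH:1]=[O:7]` and `[O:3]=[CH2:8]`.

Which bonds have to change? C5-O3 breaks and O7-C8 breaks, which cuts C8 and O3 out of the ring. C1-H1 breaks and C5-H1 forms, so the hydrogen sits on the neighbouring carbon in the product. C1-O7 rises to a double bond, and C8-O3 rises to a double bond. The reacting atoms make a ring of six atoms at the saddle point.

What would you say with only the drawing in hand? The forecaster pictured a hydrogen shift between neighbouring carbons tied to a ring cleavage. It reasoned that the hydrogen would have to bridge both carbons, so that both partial bonds should be long. The forecaster expected the old bond to hydrogen to be stretched and the new one to be somewhat longer, so that the loss of the old bond would be further advanced than the gain of the new one. The forecaster argued that the ring bonds would have to stretch before the carbonyl groups could develop, and it thought that the oxygen lone pairs and the methyl group would give only slight help. The barrier should therefore be very large, the forecaster concluded.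

Bond orders (Wiberg, IAO basis) and IAO charges are ours, at B3LYP-D3(BJ)/def2-SVP on the geometries of the data set of Grambow, Pattanaik and Green, as is any energy named at that level. The saddle point and the energies at B97-D3/def2-mSVP are that set's own: electronic energies with zero-point energy in the gas phase, each side as the set optimised it, the molecules of a side together as one complex. The set checked that the motion of the imaginary mode fits the bonds that change, and it reports no path followed down from the saddle point.

Where is the hydrogen at the saddle point? The calculation finds that C1-H1 at the transition state, 1.26 Å, is shorter than C5-H1, 1.53 Å. On the forming bond: the blind forecast of 1.45 Å for C5-H1 at the transition state came out 0.08 Å too short, which counts as a hit. On the breaking bond: the forecast of 1.35 Å for C1-H1 came out 0.09 Å too long, which counts as a hit. How far has each come in bond order? The calculation gives this: C5-H1 has made 34% of its change in bond order, and C1-H1 has made 43% of its change in bond order. On these two bonds: the blind forecast that C1-H1 would be further along than C5-H1 at the transition state has the numbers leaning in its favour: they put C1-H1 ahead, though not by enough on every measure for a firm call.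

Now the two ring bonds. In the calculation, O7-C8 at the transition state, 2.05 Å, is shorter than C5-O3, 2.14 Å. Their shares of change are these: O7-C8 has made 68% of its change in bond order at the transition state, and C5-O3 has made 77% of its change in bond order. Set the ring cleavage beside the hydrogen: C5-O3 is further along than C1-H1 at the transition state, and at the transition state, C1-H1 is less advanced than O7-C8. For the whole picture the calculation gives a synchronicity of 0.80 at the transition state, and the transition state is central.

How high is the climb? The calculation gives a barrier above the reactant that comes to 53.6 kcal/mol. On the barrier: the blind forecast of 78.0 kcal/mol for the barrier came out 24.4 kcal/mol too high. How do the two sides compare? The calculation gives a reaction energy of 0.5 kcal/mol. For the way back it gives a 53.1 kcal/mol reverse barrier above the products' complex.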